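`[CH:8]#[N+:9][S-:2].C[C:1](C)=[CH:7]CC#N`

What does swapping the hydrogen on C8 for a difluoromethyl group do to this ring closure?

Start with the drawing of the hydrogen member: `[CH:8]#[N+:9][S-:2].C[C:1](C)=[CH:7]CC#N>>C[C:1]1(C)[CH:8]=[N:9][S:2][C@@H:7]1CC#N`. One molecule is `[CH:8]#[N+:9][S-:2]`, with a hydrogen on C8, and C8 is bonded to N9, which is bonded to S2. In the other member a difluoromethyl group stands on C8, as in `FC(F)[C:8]#[N+:9][S-:2]`. The second molecule, `C[C:1](C)=[CH:7]CC#N`, carries two methyl groups on C1 and, on C7, a carbon arm that ends in a cyano group. C8-C1 forms, and S2-C7 forms. The group that varies sits on C8, an atom that gains a bond.

The forecaster reasoned that the difluoromethyl group would pull electron density out of the carbon-nitrogen-sulfur unit and make C8 a better partner for C1. It expected a cost as well, since that group would have to approach the two methyl groups on C1. The forecaster also expected the group to stabilise the starting molecule. It judged that the electronic effect should outweigh both costs, and that the difluoromethyl member should have the lower barrier by a gap those costs would trim.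

For the energies, what follows is electronic energy at ωB97M-V/def2-TZVP on geometries from B3LYP-D3(BJ)/def2-SVP in the gas phase wherever nothing else is named, with each barrier counted from the separated molecules. On the direction of the effect, the blind forecast that the difluoromethyl member would have the lower barrier holds: the barrier in electronic energy above the separated molecules at ωB97M-V/def2-TZVP//B3LYP-D3(BJ)/def2-SVP in the gas phase for the hydrogen member, 10.6 kcal/mol, is higher than that for the difluoromethyl member, 8.1 kcal/mol. The blind forecast of 1.5 kcal/mol for the gap by which the difluoromethyl member would lie below the other, both barriers taken in electronic energy above the separated molecules at ωB97M-V/def2-TZVP//B3LYP-D3(BJ)/def2-SVP in the gas phase, came out 1.0 kcal/mol too small, which counts as a hit. As a single difference, the barrier in electronic energy above the separated molecules at ωB97M-V/def2-TZVP//B3LYP-D3(BJ)/def2-SVP in the gas phase of the difluoromethyl member lies 2.5 kcal/mol below that of the hydrogen member.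

Now look at each transition state, beginning with C8-C1, the bond that forms at the carbon carrying the change. C8-C1 at the transition state of the difluoromethyl member, 2.27 Å, is longer than that bond at the transition state of the hydrogen member, 2.21 Å. For the charges that come next, the bond orders are of Wiberg's kind, in the IAO basis and the charges are IAO charges, at B3LYP-D3(BJ)/def2-SVP. Take the end atoms C8 and S2 in turn. The charge on C8 at the transition state of the difluoromethyl member, 0.04 e, is more positive than that at the transition state of the hydrogen member, -0.05 e. The charge on S2 at the transition state of the hydrogen member, 0.01 e, is more negative than that at the transition state of the difluoromethyl member, 0.05 e.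

Turn now to S2-C7 and to the charges on C1 and C7. The two members are about the same in the S2-C7 distance, the charge on C1 and the charge on C7, all at the transition state.

Where does each saddle point sit along the path? The transition state is early in both members.

And where does the step end? The reaction energy in electronic energy between the separate, relaxed molecules of the two sides at ωB97M-V/def2-TZVP//B3LYP-D3(BJ)/def2-SVP in the gas phase for the difluoromethyl member, -59.6 kcal/mol, is lower than that for the hydrogen member, -52.1 kcal/mol.

A second pair of barriers stands beside the first. The barrier in electronic energy above the separated molecules at B3LYP-D3(BJ)/def2-SVP in the gas phase for the difluoromethyl member, 1.9 kcal/mol, is lower than that for the hydrogen member, 5.8 kcal/mol.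

Does the C8-C1 distance at the transition state go along with the barrier here?

In this pair the lower barrier in electronic energy above the separated molecules at ωB97M-V/def2-TZVP//B3LYP-D3(BJ)/def2-SVP in the gas phase goes with the longer C8-C1 distance at the transition state.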